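Question: for the step `N[N:9]([O:5][CH:2]=O)[CH3:4]>>O=[CH:2][CH3:4].N[N:9]=[O:5]`, which bonds change, how far has each come at the saddle point, and how high is the barrier?

Read the drawn structures. In the reactant `[CH3:4][N:9](N)[O:5][CH:2]=O`, N9 carries three groups: an amino group, the methyl carbon C4 and the oxygen O5. O5 in turn is bonded to the formyl carbon C2, which bears a hydrogen and a carbonyl oxygen. The products are `[CH3:4][CH:2]=O` and `N[N:9]=[O:5]`. Between the two drawings C4-C2 forms, C4-N9 breaks and C2-O5 breaks, while N9-O5 rises to a double bond. The four reacting atoms C4, N9, O5 and C2 make a ring of four atoms at the transition state.

What would one expect from the structures alone? The forecaster reasoned that the lone pairs on the amino nitrogen and on N9 push electron density toward O5, so that C2-O5 should loosen early. It therefore expected C2-O5 to be strongly stretched at the transition state and to have given up the greater share of its bond order, with C4-N9 expected to be stretched to a slightly greater length. The forecaster judged the methyl group a poor migrating group, since it would have no lone pair or pi system to bridge with. It expected a methyl carbon bound only by long partial bonds on both sides within the four-membered arrangement, and it reasoned that this should make the transition state costly.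

Bond orders (Wiberg, IAO basis) and IAO charges are ours, at B3LYP-D3(BJ)/def2-SVP on the geometries of the RGD1 data set. The saddle point and the energies are that set's own: electronic energies at B3LYP-D3/TZVP in the gas phase, each side as the set optimised it, each molecule on its own. The set assigned the saddle point to this reaction with a trained classifier, and it reports no path followed from it at a DFT level.

The geometry of the four-membered ring comes next: the calculation gives lengths of 2.06 Å for C4-C2 and 2.22 Å for C4-N9 and 1.49 Å for C2-O5 at the transition state. On the bond from methyl to nitrogen: the forecast of 2.05 Å for C4-N9 came out 0.17 Å too short. On the bond from formyl carbon to oxygen: the forecast of 2.00 Å for C2-O5 came out 0.51 Å too long.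

How far has each bond come? In terms of bond order, C4-N9 has made 65% of its change in bond order, and C2-O5 has made 33% of its change in bond order. For the new bond, C4-C2 has made 41% of its change in bond order. On the two breaking bonds: the blind forecast that C2-O5 would be further along than C4-N9 at the transition state does not hold: C4-N9 is further along than C2-O5 at the transition state. As to the position of the whole, the saddle point is central.

Now the energies. The calculation gives a barrier above the reactant that comes to 73.9 kcal/mol. On this height: the blind forecast of 48.0 kcal/mol for the barrier came out 25.9 kcal/mol too low. Comparing the two sides, the calculation gives a reaction energy that comes to 4.4 kcal/mol. For the way back it gives a reverse barrier above the separate products that comes to 69.5 kcal/mol.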